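The step `[CH:9]#[N+:5][NH-:6].Fc1ccccc1C[C:7]#[CH:1]>>Fc1ccccc1C[c:7]1[nH:6][n:5][cH:9][cH:1]1` has two bonds to make, C9-C1 and N6-C7, and the drawing marks none to break. As drawn, from left to right, this step is a 1,3-dipolar cycloaddition of a nitrile imine to an alkyne. In `[CH:9]#[N+:5][NH-:6]` the terminal carbon C9 is triply bonded to N5, which carries the formal positive charge, and N5 is joined to N6, which carries the formal negative charge and one hydrogen. In `[CH:1]#[C:7]Cc1ccccc1F` the alkyne carbons are C7 and C1: C7 bears the methylene link to the fluorophenyl ring, and C1 bears a hydrogen. The links C9-N5, N5-N6 and C1-C7 stay in place, so a five-membered ring results in `Fc1ccccc1C[c:7]1[cH:1][cH:9][n:5][nH:6]1`, with the methylene link on C7, which is now bonded to N6.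

The saddle point, where the reacting atoms form a ring of five atoms, and the minima on both sides were optimised at B3LYP-D3(BJ)/def2-SVP. Every other level used here is a single point on those geometries. How high is the barrier at each level, what reaction energy belongs to each, and how far does each barrier stand from the one at the level of the geometries?

Unless something else is named, an energy here is an electronic energy at B3LYP-D3(BJ)/def2-SVP in the gas phase and a barrier is counted from the complex of the two partners. The calculation gives a barrier that comes to 10.5 kcal/mol above the complex of the two partners, in electronic energy at B3LYP-D3(BJ)/def2-SVP in the gas phase. Exchanging the basis set yields a barrier that comes to 9.2 kcal/mol above the complex of the two partners, in electronic energy at B3LYP-D3(BJ)/6-31G(d)//B3LYP-D3(BJ)/def2-SVP in the gas phase. Another functional on that basis set brings a barrier that comes to 11.5 kcal/mol above the complex of the two partners, in electronic energy at M06-2X/6-31G(d)//B3LYP-D3(BJ)/def2-SVP in the gas phase. A third functional, on the basis set of the geometries, gives a barrier that comes to 12.8 kcal/mol above the complex of the two partners, in electronic energy at ωB97X-D/def2-SVP//B3LYP-D3(BJ)/def2-SVP in the gas phase. The final single point, which keeps that functional and takes a third basis set, gives a barrier that comes to 13.0 kcal/mol above the complex of the two partners, in electronic energy at ωB97X-D/6-311+G(d,p)//B3LYP-D3(BJ)/def2-SVP in the gas phase.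

Now the reaction energies, in the same sequence of levels. The level of the geometries gives a reaction energy of -104.8 kcal/mol between the minima at the two ends of the path, in electronic energy at B3LYP-D3(BJ)/def2-SVP in the gas phase. Next stands a reaction energy of -105.6 kcal/mol between the minima at the two ends of the path, in electronic energy at B3LYP-D3(BJ)/6-31G(d)//B3LYP-D3(BJ)/def2-SVP in the gas phase. Then comes a reaction energy of -111.1 kcal/mol between the minima at the two ends of the path, in electronic energy at M06-2X/6-31G(d)//B3LYP-D3(BJ)/def2-SVP in the gas phase. The two remaining single points give a reaction energy of -114.0 kcal/mol between the minima at the two ends of the path, in electronic energy at ωB97X-D/def2-SVP//B3LYP-D3(BJ)/def2-SVP in the gas phase, and a reaction energy of -108.1 kcal/mol between the minima at the two ends of the path, in electronic energy at ωB97X-D/6-311+G(d,p)//B3LYP-D3(BJ)/def2-SVP in the gas phase.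

What remains is the distance of the barriers from the level of the geometries, again in the same sequence. To begin with, from B3LYP-D3(BJ)/def2-SVP to B3LYP-D3(BJ)/6-31G(d)//B3LYP-D3(BJ)/def2-SVP the barrier, counted from the complex of the two partners, falls by 1.3 kcal/mol; both barriers are in electronic energy in the gas phase. Next, from B3LYP-D3(BJ)/def2-SVP to ωB97X-D/def2-SVP//B3LYP-D3(BJ)/def2-SVP the barrier, counted from the complex of the two partners, rises by 2.3 kcal/mol; both barriers are in electronic energy in the gas phase. Then, from B3LYP-D3(BJ)/def2-SVP to ωB97X-D/6-311+G(d,p)//B3LYP-D3(BJ)/def2-SVP the barrier, counted from the complex of the two partners, rises by 2.5 kcal/mol; both barriers are in electronic energy in the gas phase.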